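I read the drawing: `C=[N:2][CH:1]=C.N/[N:7]=[CH:5]/N>>C=[N:2][CH:5](N)[N:7](N)[CH:1]=C`. N2 carries a methylene end through a double bond and has a single bond to C1. C1 carries the other methylene end, also through a double bond. In the second molecule C5 bears an amino group and a double bond to N7. N7 bears an amino group too. So the changes are these. C5-N2 forms. N7-C1 forms. C1-N2 breaks. C5-N7 drops to a single bond. The reacting atoms C1, N2, C5 and N7 form a ring of four atoms at the transition state.

What would the structures lead me to expect? The forecaster reasoned that a thermal exchange of a sigma bond with a pi bond across four atoms would be electronically unfavourable. It argued that the push and pull of the two partners would temper that cost. The forecaster thought N2 would be the nucleophile, and it thought C5 would be the electrophile. N2 should therefore reach toward C5 ahead of any contact between N7 and C1. The forecaster reasoned that density pushed onto N7 would then let N7 pull C1 away from N2. Bond changes so uneven should give a path in two stages: an addition of N2 to C5, then a migration of C1 to N7. The forecaster expected a late transition state. It reasoned that the pi bond between C5 and N7 would be largely consumed there and that C1-N2 would already be stretching.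

Now I follow the path from the reactant end. Two conventions come with it. Barriers are counted from the complex of the two partners; unless something else is named they are given in electronic energy, in the gas phase, at B3LYP-D3(BJ)/def2-SVP. For the bonds, by bond order is meant the Wiberg bond order in the IAO basis, by charge the IAO charge.

I look at C5-N2, N7-C1 and C1-N2. 1% into the stretch of the path in which the bonds change, the electronic energy at B3LYP-D3(BJ)/def2-SVP in the gas phase stands at 21.8 kcal/mol above the complex of the two partners; C5-N2 is 2.19 Å long (bond order 0.10), N7-C1 is 2.47 Å long (0.04), C1-N2 is 1.41 Å long (1.07).

Where does the transition state lie? The transition state comes at 58% of the stretch of the path in which the bonds change. The blind forecast that the transition state would be late does not hold: judged by how far the bond changes have come, the transition state is central. How do the bonds stand there? At the transition state, N7-C1 is less advanced than C5-N2, and at the transition state, N7-C1 is further along than C1-N2.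

Now the height. The climb to the saddle point comes to a 57.2 kcal/mol barrier in electronic energy above the complex of the two partners at B3LYP-D3(BJ)/def2-SVP in the gas phase. Beside it stands a 56.3 kcal/mol barrier in electronic energy above the complex of the two partners at ωB97M-V/def2-TZVP//B3LYP-D3(BJ)/def2-SVP in the gas phase. On this height, the blind forecast of 46.0 kcal/mol for the barrier in electronic energy above the complex of the two partners at B3LYP-D3(BJ)/def2-SVP in the gas phase came out 11.2 kcal/mol too low.

Do the bonds change together or one after the other? C5-N2 reaches half of its change at 29% of the stretch of the path in which the bonds change; N7-C1 reaches half of its change at 56% of that stretch; C1-N2 reaches half of its change at 69% of that stretch. On the sequence, the blind forecast that C5-N2 would change before N7-C1 along the path holds: along the path N7-C1 lags behind C5-N2. Along the path C5-N2 changes before C1-N2. The blind forecast that the path would run in two stages does not hold: along the path the bonds change in one stage.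

I look again at C1-N2. 75% into the stretch of the path in which the bonds change, the electronic energy at B3LYP-D3(BJ)/def2-SVP in the gas phase stands at 49.3 kcal/mol above the complex of the two partners; C5-N2 is 1.48 Å long (bond order 0.91), N7-C1 is 1.56 Å long (0.88), C1-N2 is 1.79 Å long (0.42). The point at 75% of that stretch is not the path's end: its energy stands 56.3 kcal/mol above the minimum at the product end of the path. I note a reaction energy of -7.0 kcal/mol in electronic energy between the minima at the two ends of the path at B3LYP-D3(BJ)/def2-SVP in the gas phase.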